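On seeing `C[C:6](/[CH:3]=[N:8]/c1ccc(-c2ccncc2)cc1)=[N+:7]=[N-:1]>>C[c:6]1[cH:3][n:8](-c2ccc(-c3ccncc3)cc2)[n:1][n:7]1`, the forecaster thought of the lone pair on N8 swinging over onto N1. The step drawn here, read from left to right, is a ring closure of an alpha-diazoimine to a 1,2,3-triazole. Before you go further, read the drawing for yourself. What sits where? The chain runs from C6, which bears the methyl group, through C3 to N8, and N8 carries the aryl group with the pyridyl ring at its para position. On the other side of C6 stands the diazo unit, with N7 in the middle and N1 at the end. One new bond forms, N8-N1. The product holds a five-membered ring with the methyl group and the aryl group on it.

So what would you reason from there? The forecaster reasoned that the electrons of the open chain would reorganize into the ring. It reasoned that forming this ring would make the step strongly exergonic. The substituents were expected to matter only at the margins. The pyridyl ring should pull a little electron density out of N8 and should dull its nucleophilicity slightly. That should push the barrier up by a small amount. How high overall? The forecaster guessed a figure for the barrier. And the shape of the transition state? The forecaster reasoned that a step this exergonic should come early. The forming N8-N1 bond should still be long at that point, and the forecaster guessed a figure for that distance too.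

Now turn to the calculation. What follows is free energy (harmonic, 1 M) at ωB97M-V/def2-TZVP on geometries from B3LYP-D3(BJ)/def2-SVP in the gas phase wherever nothing else is named, with each barrier counted from the minimum at the reactant end of the path. What does the path look like from end to end? The path has a single stage. How high is its one climb? For this closure you get a barrier in free energy (harmonic, 1 M) above the minimum at the reactant end of the path at ωB97M-V/def2-TZVP//B3LYP-D3(BJ)/def2-SVP in the gas phase that comes to 10.0 kcal/mol. The blind forecast of 13.0 kcal/mol for the barrier in free energy (harmonic, 1 M) above the minimum at the reactant end of the path at ωB97M-V/def2-TZVP//B3LYP-D3(BJ)/def2-SVP in the gas phase was 3.0 kcal/mol too high. For the step as a whole, you have a reaction energy in free energy (harmonic, 1 M) between the minima at the two ends of the path at ωB97M-V/def2-TZVP//B3LYP-D3(BJ)/def2-SVP in the gas phase that comes to -22.1 kcal/mol.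

Where does the new bond stand at the top of the barrier? The optimised structure has N8-N1 at 2.29 Å at the transition state. The forecast of 2.10 Å for N8-N1 was 0.19 Å too short. For the finished ring, the path ends with N8-N1 at 1.35 Å at the product end of the path.

Next come the electrons. Charges are IAO charges and bond orders are Wiberg bond orders in the IAO basis, at B3LYP-D3(BJ)/def2-SVP. Take the two atoms being joined, one at a time. N8 has a charge of -0.31 e on N8 at the reactant end of the path, and then a charge of -0.27 e on N8 at the transition state. N1 has a charge of -0.07 e on N1 at the reactant end of the path, and then a charge of -0.04 e on N1 at the transition state.

How far have the bonds come? The new link stands at a bond order of 0.30 for N8-N1. N8-N1 has covered 20% of the way to its product bond order. Look along the ring atoms and you see a bond order of 1.24 for C3-C6, a bond order of 1.62 for N8-C3 and a bond order of 2.23 for N7-N1. Turning to where the top of the barrier lies on the path, the blind forecast that the transition state would be early holds: the saddle point is early.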